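For the step `CCOc1cccc[c:5]1[N+:7]#[C-:8]>>CCOc1cccc[c:5]1[C:8]#[N:7]`, how far along its path does the saddle point lie, and where does the step stand among the steps of its class?

At the reactant end of the path, before any bond has started to change, the molecule is an aryl isocyanide: a six-membered benzene ring with two substituents on neighbouring ring carbons. One substituent is an ethoxy group, joined to its ring carbon through oxygen and ending in a two-carbon chain. The other is the isocyano group, which holds on to the ring through its nitrogen. In the labels, the ring carbon C5 is bonded to N7, and N7 is triple-bonded to the terminal atom C8. As drawn, N7 bears a formal positive charge and C8 a formal negative charge, and C8 carries no further atom.

At the product end the same atoms are connected differently. The ring carbon C5 is bonded to C8, C8 is triple-bonded to N7, and N7 is now the terminal atom. The formal charges are gone. The product is an aryl nitrile, with a cyano group on the ring carbon that held the isocyano group and the ethoxy group still on its neighbour. As drawn, from left to right, this step is a rearrangement of an isocyanide to a nitrile.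

The account of the step is short. Two bonds change, and both of them are at C5. C5-C8 forms, the new bond from the ring to carbon. C5-N7 breaks, the old bond from the ring to nitrogen. Both changes belong to the same step. N7 and C8 stay joined to one another, by the triple bond drawn at both ends of the path.

As for what stands at the reacting atoms, C5 is a ring carbon with no hydrogen on it at either end. One of its two ring neighbours bears the ethoxy group, and the other bears only hydrogen. The ethoxy group takes part in neither bond change, and the rest of the ring is drawn the same on both sides. The two bonds to watch along the path are therefore C5-C8 and C5-N7.

How far a bond has come means the share that it has made of its change in Wiberg bond order between the path's two ends; energies are electronic, at B3LYP-D3(BJ)/def2-SVP, in the gas phase, counted from the minimum at the reactant end of the path. The barrier comes to 40.9 kcal/mol, the reaction energy to -20.7 kcal/mol. At the saddle point C5-C8 measures 1.61 Å (bond order 0.73) and C5-N7 measures 1.79 Å (bond order 0.44). There the two forming and breaking bonds have come 63% of their way on the mean; in its class, 195 steps computed alike, the median is 61% and eight of ten lie between 53% and 62%: this step lies at the upper edge of that span, within a point of its end. Three classes computed alike, in the order of their median reaction energies, each with that median and with the median of how far the bonds have come at its saddle points: a 1,3-dipolar cycloaddition of a nitrile oxide to an alkene, 1,461 steps: -34.6 kcal/mol, 26%; this step's class, 195 steps: -19.3 kcal/mol, 61%; an ester pyrolysis (syn elimination of an acid from a carboxylic or carbonic ester), 54 steps: +9.6 kcal/mol, 53%. Eight of ten or more of the steps of this step's class keep within 8 points of its median; allow for as much on a next step of the class. At the more reliable ωB97M-V/def2-TZVP the median reaction energy for the 1,3-dipolar cycloaddition of a nitrile oxide to an alkene would be about -45 kcal/mol in place of -34.6 kcal/mol.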